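Let us put on the board what the forecaster could see: the drawn reactant `O=[C:4]([CH2:6][OH:1])[C:9]1=[N:8]N1`, the two products `C=O` and `O=C=C1NN1`, and the list of bonds that change. No energy, no distance, no bond order of the calculation was in view.

We read the structures ourselves. The hydroxyl oxygen O1 carries H1 and sits on the methylene carbon C6. C6 is joined to the ketone carbon C4, C4 to the ring carbon C9, and C9 holds a double bond to the ring nitrogen N8. Counting H1, O1, C6, C4, C9 and N8 gives six atoms, so the reacting atoms can close a ring of six. In that ring N8-H1 forms, O1-H1 breaks and C6-C4 breaks. On the drawn structures C6-O1 rises to a double bond, C9-C4 rises to a double bond, and C9-N8 drops to a single bond.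

Now the forecast. The forecaster reasoned that the ketone carbon could take up the electrons of the breaking carbon-carbon bond at small cost. It reasoned that the ring nitrogen should be a reasonable acceptor for the hydrogen. Against that, the forecaster argued that two sigma bonds would have to be given up, and that the products would not be greatly stabilized. From this balance it expected a high thermal barrier. For the geometry, the forecaster thought that the hydrogen would be well on its way to the nitrogen while the carbon-carbon bond would be stretched but not yet parted. The forecaster concluded that these two pictures would balance into a central transition state.

We turn to the saddle point itself, geometry before energy. The calculation gives C6-C4 measuring 1.52 Å at the reactant end of the path and O1-H1 measuring 0.97 Å. At the top of the path it finds N8-H1 at 1.13 Å and O1-H1 at 1.42 Å and C6-C4 at 1.89 Å at the transition state. For reference on the new bond to nitrogen, the calculation gives N8-H1 measuring 1.03 Å at the product end of the path.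

How far has each bond come? A word on the bookkeeping: the bond orders are of Wiberg's kind, in the IAO basis and the charges are IAO charges, at B3LYP-D3(BJ)/def2-SVP. The calculation finds that N8-H1 stands at 72% of its change in bond order at the transition state, and that O1-H1 stands at 72% of its change in bond order. For the carbon-carbon bond, C6-C4 stands at 49% of its change in bond order. Over the set, on average the three forming and breaking bonds stand at 64% of their change in bond order. The calculation also says that the path has a single stage.

The flanking bonds of the six-membered ring come next. The calculation gives a C6-O1 bond order of 1.39 at the transition state, a C9-C4 bond order of 1.18 and a C9-N8 bond order of 1.29. On the moving hydrogen it puts 0.35 e on H1 at the reactant end of the path and then 0.27 e on H1 at the transition state.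

Now we need an energy, and the convention comes with it: energies are given in electronic energy at ωB97M-V/def2-TZVP//B3LYP-D3(BJ)/def2-SVP in the gas phase, unless something else is named, and a barrier is counted from the minimum at the reactant end of the path. How high is the climb? According to the calculation, the same saddle point gives a barrier in electronic energy above the minimum at the reactant end of the path in the gas phase of 32.9 kcal/mol at B3LYP-D3(BJ)/def2-SVP, 40.0 kcal/mol at M06-2X/def2-TZVP and 41.4 kcal/mol at ωB97M-V/def2-TZVP. For the whole step the calculation gives a reaction energy of 26.6 kcal/mol in electronic energy between the minima at the two ends of the path at ωB97M-V/def2-TZVP//B3LYP-D3(BJ)/def2-SVP in the gas phase.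

That leaves the verdicts, item by item. On the height of the climb, the blind forecast of 48.0 kcal/mol for the barrier in electronic energy above the minimum at the reactant end of the path at ωB97M-V/def2-TZVP//B3LYP-D3(BJ)/def2-SVP in the gas phase came out 6.6 kcal/mol too high. On the new bond to nitrogen, the blind forecast of 1.30 Å for N8-H1 at the transition state came out 0.17 Å too long. On the breaking carbon-carbon bond, the forecast of 2.05 Å for C6-C4 came out 0.16 Å too long. On the place of the saddle point along the path, the blind forecast that the transition state would be central does not hold: the transition state is late.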